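The forecaster could see the two drawn structures, the bonds that change, and the method to be used; it saw no geometry of the saddle point and no energy. The reactant is `N[C:6](N)([C:8](=O)O)[C@H:3]1N[CH2:1]1`, a three-membered ring of C1, C3 and a nitrogen, with C3 attached to C6. C6 carries two amino groups and the carboxyl carbon C8. The product is `N[C:6](N)=[CH:3]N[CH2:1][C:8](=O)O`, an open chain. Set side by side, the two drawings show that C1-C3 breaks, C8-C6 breaks and C1-C8 forms, while the nitrogen of the former ring is bonded to both C1 and C3 on either side. The four reacting carbons, C1, C3, C6 and C8, make up a ring of four atoms at the saddle point.

The forecaster reasoned that the ring would open while the carboxyl carbon shifts, all in one event. It pictured C8 partly bound to both of its carbon neighbours, with C1 partly detached from C3. The forecaster thought that the two amino groups could support C6 as the carboxyl carbon leaves, and that the ring nitrogen could do the same for C3. The forecaster argued that moving a carbon atom over an opening ring is costly in itself, and that several partly made bonds in an awkward arrangement should keep the barrier high. The breaking ring bond and the new bond to the carboxyl carbon were both expected to be strongly stretched at the saddle point, and the new bond was expected to be the longer of the two. The forecaster judged that breaking and making would stand at like extents, and it concluded that the transition state would be central.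

Now to the geometry that the calculation gives. The saddle point shows lengths of 1.84 Å for C1-C3 and 1.68 Å for C8-C6 and 1.83 Å for C1-C8 at the transition state. For the two breaking bonds, C8-C6 at the transition state, 1.68 Å, is shorter than C1-C3, 1.84 Å. Lengths alone say little about how much bonding is left, and for that a definition is needed: charges are IAO charges and bond orders are Wiberg bond orders in the IAO basis, at B3LYP-D3(BJ)/def2-SVP on the data set's geometries. For the ring bond the calculation gives a C1-C3 bond order of 0.33 at the transition state, and for the new bond a C1-C8 bond order of 0.59. The bond from the carboxyl carbon to its old partner has a C8-C6 bond order of 0.70. Put as shares of the change between reactant and product, C1-C3 has made 67% of its change in bond order, and C1-C8 has made 63% of its change in bond order. For the third bond, C8-C6 has made 23% of its change in bond order. Over all three, on average the three forming and breaking bonds stand at 51% of their change in bond order.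

The next question is what this arrangement costs. On the conventions: the level is B3LYP-D3/TZVP in the gas phase and the energies are given in electronic energy, unless something else is named; a barrier is counted from the reactant as the data set optimised it on its own. The saddle point and the energies, at B3LYP-D3/TZVP, come from the RGD1 data set, which assigned the saddle point to this reaction with a trained classifier and reports no path followed from it at a DFT level; ours, on the data set's geometries, are the bond orders and charges, at B3LYP-D3(BJ)/def2-SVP. The data set lists this step in the opposite direction: the side told here as the reactant is the one that it lists as the product, and the barrier told here is counted from the data set's own energies of the saddle point and of that side. The calculation gives a barrier of 78.6 kcal/mol in electronic energy at B3LYP-D3/TZVP in the gas phase (above the reactant as the data set optimised it on its own). Between the two sides it gives a reaction energy of -18.1 kcal/mol in electronic energy at B3LYP-D3/TZVP in the gas phase (between the molecules of the two sides, each as the data set optimised it on its own). The back reaction has a reverse barrier of 96.7 kcal/mol in electronic energy at B3LYP-D3/TZVP in the gas phase (above the product as the data set optimised it on its own).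

That leaves the four items of the forecast, one by one. On the barrier: the blind forecast of 52.0 kcal/mol for the barrier in electronic energy at B3LYP-D3/TZVP in the gas phase (above the reactant as the data set optimised it on its own) lies 26.6 kcal/mol under the calculated value. On the ring bond: the blind forecast of 2.10 Å for C1-C3 at the transition state is 0.26 Å longer than the calculated value. On the new bond: the forecast of 2.20 Å for C1-C8 is 0.37 Å longer than the calculated value. On the position of the saddle point: the blind forecast that the transition state would be central holds: the transition state is central.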